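`C[C:6]1=[CH:8]CC[CH:1]=[CH:7]1.CNC(=O)[CH:5]=[CH2:3]`

What exactly do people mean by "the barrier" of a step, when one saddle point seems to carry several numbers?

Begin with the ring of six reacting atoms, C8, C6, C7, C1, C3 and C5, in the step as drawn: `C[C:6]1=[CH:8]CC[CH:1]=[CH:7]1.CNC(=O)[CH:5]=[CH2:3]>>CNC(=O)[C@@H:5]1[C@@H:8]2CC[C@@H:1]([CH:7]=[C:6]2C)[CH2:3]1`. Two bonds form, C8-C5 and C1-C3. C6-C7 rises to a double bond, and C8-C6, C7-C1 and C5-C3 each drop to a single bond. The methyl group stays on C6 and the methylcarbamoyl group stays on C5. The saddle point we are talking about has the exo shape.

The step drawn here, read from left to right, is a Diels-Alder reaction.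

This one saddle point can be quoted in several ways, all of them correct, so each number has to say what it counts. How high does the saddle point stand above the separated molecules? Which number comes out for each kind of energy? And how does that number move when the method changes while the geometries stay as they are?

Every answer needs a stated convention. The level is ωB97M-V/def2-TZVP//B3LYP-D3(BJ)/def2-SVP in the gas phase, the energies are given in electronic energy and a barrier is counted from the separated molecules, unless something else is named. From there the calculation gives a barrier of 19.1 kcal/mol at ωB97M-V/def2-TZVP//B3LYP-D3(BJ)/def2-SVP in the gas phase, in electronic energy, above the separated molecules.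

Now walk through the kinds of energy, one at a time. The next kind on the way shows a barrier of 20.9 kcal/mol at ωB97M-V/def2-TZVP//B3LYP-D3(BJ)/def2-SVP in the gas phase, in electronic energy with zero-point energy, above the separated molecules. Thermal terms then enter, and the saddle point stands at a barrier of 20.2 kcal/mol at ωB97M-V/def2-TZVP//B3LYP-D3(BJ)/def2-SVP in the gas phase, in enthalpy, above the separated molecules.

The free energy of activation is the gap in Gibbs energy between the saddle point and the separated molecules, the quantity that enters a rate through transition state theory.

Its plainest form comes to a barrier of 33.9 kcal/mol at ωB97M-V/def2-TZVP//B3LYP-D3(BJ)/def2-SVP in the gas phase, in free energy (harmonic, 1 atm), above the separated molecules. A different treatment of the soft vibrations leads to a barrier of 34.7 kcal/mol at ωB97M-V/def2-TZVP//B3LYP-D3(BJ)/def2-SVP in the gas phase, in free energy (low modes after Grimme, 1 atm), above the separated molecules. A change of standard state then leaves a barrier of 32.0 kcal/mol at ωB97M-V/def2-TZVP//B3LYP-D3(BJ)/def2-SVP in the gas phase, in free energy (harmonic, 1 M), above the separated molecules for the first treatment. The second treatment, with the same change, has a barrier of 32.8 kcal/mol at ωB97M-V/def2-TZVP//B3LYP-D3(BJ)/def2-SVP in the gas phase, in free energy (low modes after Grimme, 1 M), above the separated molecules.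

Now the method itself changes, and the barrier in electronic energy above the separated molecules in the gas phase, always with the saddle point and the minima on both sides as optimised at B3LYP-D3(BJ)/def2-SVP, comes to 11.5 kcal/mol at B3LYP-D3(BJ)/def2-SVP, 16.2 kcal/mol at B3LYP-D3(BJ)/def2-TZVP, 18.3 kcal/mol at M06-2X/def2-TZVP and 19.1 kcal/mol at ωB97M-V/def2-TZVP. Seen as a shift, going from B3LYP-D3(BJ)/def2-SVP to B3LYP-D3(BJ)/def2-TZVP//B3LYP-D3(BJ)/def2-SVP, in electronic energy in the gas phase, raises the barrier, counted from the separated molecules, by 4.7 kcal/mol. In the same way, going from B3LYP-D3(BJ)/def2-SVP to M06-2X/def2-TZVP//B3LYP-D3(BJ)/def2-SVP, in electronic energy in the gas phase, raises the barrier, counted from the separated molecules, by 6.8 kcal/mol.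

Last comes where the step leads. The step shows a -30.9 kcal/mol reaction energy at B3LYP-D3(BJ)/def2-SVP in the gas phase, in electronic energy, between the minima at the two ends of the path. The step has a -34.3 kcal/mol reaction energy at ωB97M-V/def2-TZVP//B3LYP-D3(BJ)/def2-SVP in the gas phase, in electronic energy, between the minima at the two ends of the path.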